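The bonds to be made and broken in `COC[C:8]#[N+:9][N-:4][CH:7]=[C:1](C)[CH3:3]>>COC/[CH:8]=[N:9]/[N:4]=[CH:7]\[C:1](C)=[CH2:3]` are H3-C8, which forms, and H3-C3, which breaks. As drawn, from left to right, this step is a [1,6] shift of hydrogen from a methyl group, cis to the dipole on the far carbon of the vinyl group, to the nitrile carbon of an N-vinyl nitrile imine, giving an azine. This shift is one of two rival steps of this nitrile imine, and this calculation does not show it to beat the other, ring closure to a 4H-pyrazole. The reactant, `COC[C:8]#[N+:9][N-:4][CH:7]=[C:1](C)[CH3:3]`, carries a formal positive charge on N9 and a formal negative charge on N4. C8 is triply bonded to N9 and bears a methoxymethyl group and no hydrogen; that group is joined to C8 through its methylene carbon, and its oxygen carries a methyl group. N4 is singly bonded to N9 and to C7. C7 bears one hydrogen and is doubly bonded to C1, which carries two methyl groups. One of these methyl groups is C3 with its three hydrogens, H3 among them. The reacting carbons C3 and C8 stand at the two ends of the six-atom chain C8, N9, N4, C7, C1, C3. The product, `[CH2:3]=[C:1](C)/[CH:7]=[N:4]\[N:9]=[CH:8]\COC`, is an azine with no formal charges. N9-C8 drops to a double bond, and C8 now holds the former H3 beside its methoxymethyl group. C7-N4 rises to a double bond. C1-C7 drops to a single bond. C3-C1 rises to a double bond, and C3, with two hydrogens left, is a methylene end. One set of geometries, optimised at B3LYP-D3(BJ)/def2-SVP, serves both levels; all energies are electronic energies in the gas phase; each reaction energy is taken between the reactant and the product, each at its lowest located minimum. This step's reaction energy reads -17.3 kcal/mol at B3LYP-D3(BJ)/def2-SVP and -18.4 kcal/mol at B3LYP-D3(BJ)/def2-TZVP: the reaction energy shifts by -1.1 kcal/mol. Within the class, over 99 counted steps, the median shift is -1.4 kcal/mol, with eight of ten between -1.9 kcal/mol and -0.7 kcal/mol; among those counted, this step lies inside that span. On a further step of the class, take 1.4 kcal/mol off the value at B3LYP-D3(BJ)/def2-SVP, and the result estimates that step's reaction energy at B3LYP-D3(BJ)/def2-TZVP; 0.7 kcal/mol is the margin, that span's farthest reach from its median; the margin tells how well the one level can stand in for the other in this class, not how accurate either is. Worked on this step, -17.3 kcal/mol less 1.4 kcal/mol makes -18.7 kcal/mol; at B3LYP-D3(BJ)/def2-TZVP the calculation gives -18.4 kcal/mol, a gap of 0.3 kcal/mol, inside the margin; if the 1.4 kcal/mol is left out, the gap comes to 1.1 kcal/mol.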